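The one bond to make in `N[c:9]1[cH:7]o[c:3](O)[c:5]1N>>N[C:9]1=[C:5](N)[C:3]2(O)O[CH:7]21` is C3-C7, and the bonds to rework are C3-C5, C5-C9 and C9-C7. The class of this step gathers steps that start from one molecule, drawn from a public data set and recomputed at one level, in each of which, as here, a carbon-carbon bond forms, an aromatic carbon-carbon bond becomes a double bond, two aromatic carbon-carbon bonds become single bonds and two aromatic carbon-oxygen bonds become single bonds. The sorting looks at the changing bonds and at which of them share an atom, at nothing beyond in the molecule; the members hold up to 10 non-hydrogen atoms. The starting molecule is a furan, a five-membered aromatic ring of four carbons and one oxygen. Going round it from the oxygen, the ring runs through C3, C5, C9 and C7 and back to the oxygen. C3 carries a hydroxy group, C5 and C9 each carry an amino group, and C7 carries a hydrogen. C3 and C7 are the two carbons bonded to the ring oxygen, and as drawn they have no bond between them. The new bond C3-C7 joins exactly these two carbons. In the same step C3-C5 drops to a single bond, C9-C7 drops to a single bond, and C5-C9 rises to a double bond. The product has two new small rings: C3, C7 and the oxygen make a three-membered ring, and C3, C5, C9 and C7 make a four-membered carbon ring that shares C3-C7 with it. C3 now has four single bonds, to its hydroxy oxygen, the ring oxygen, C5 and C7. C7 has four as well, to its hydrogen, the ring oxygen, C3 and C9. C5 and C9 each bear an amino group on the new double bond. Measured from the minimum at the reactant end of the path, the two barriers share one level, B3LYP-D3(BJ)/def2-SVP, which also gave geometries and harmonic frequencies; the gas counts as ideal, 1 atm, 298.15 K; in this class one molecule passes through the saddle point. The Gibbs free energy of activation is the electronic barrier plus the changes in zero-point energy and thermal enthalpy, plus the entropy term, which is minus the temperature times the change in entropy. -1.7 kcal/mol: that is the correction of this step, whose barrier is 79.6 kcal/mol in electronic energy and 77.9 kcal/mol in free energy. 57 steps counted for the class: a median correction of -2.7 kcal/mol, four in five between -3.5 kcal/mol and -1.8 kcal/mol; this step's correction lies over that range. On a further step of the class take 2.7 kcal/mol off the electronic barrier and keep a margin of 0.9 kcal/mol: that held in at least four of five counted steps. The rule's answer for this step is 76.9 kcal/mol, the calculated barrier 77.9 kcal/mol; they part by 1.0 kcal/mol: outside the margin.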